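In `C[C@H:5]([OH:6])[C:8](O)(O)[NH:7]O>>C[C@@H:5]([NH:7]O)[C:8](O)(O)[OH:6]`, C5-N7 forms, C8-O6 forms, C5-O6 breaks and C8-N7 breaks: what barrier does this exchange carry? What changes in this step is this: a carbon-nitrogen bond forms, a carbon-oxygen bond forms, a carbon-nitrogen bond breaks and a carbon-oxygen bond breaks; the class of this step holds steps that start from one molecule, taken from two public data sets and computed anew, that share one pattern of such changes with it. Membership goes by the changing bonds and by which of them share an atom, not by what else the molecule bears; the largest member has 9 non-hydrogen atoms. The reactant, `C[C@H:5]([OH:6])[C:8](O)(O)[NH:7]O`, is an open chain of three carbons. C5, the middle carbon, bears a methyl group, one hydrogen and the hydroxyl oxygen O6, which has one hydrogen of its own. C5 is a stereocentre, its four substituents being different. C8, the end carbon, is bonded to C5 and bears two hydroxyl groups and the nitrogen N7. C8 carries no hydrogen. N7 bears one hydrogen and a hydroxyl group. Each of the four bonds named is a single bond as drawn. The step exchanges O6 and N7 between these two neighbouring carbons. In the product, `C[C@@H:5]([NH:7]O)[C:8](O)(O)[OH:6]`, C5 bears N7 in the place of O6, and the drawn configuration at C5 is inverted. C8 now bears O6 in the place of N7 and has three hydroxyl groups. At the saddle point the reacting atoms C5, N7, C8 and O6 form a ring of four atoms. The two barriers told here count from the minimum at the reactant end of the path; in this class one molecule passes through the saddle point; all at B3LYP-D3(BJ)/def2-SVP in the gas phase, the geometries and harmonic frequencies too. Vibrations keep half a quantum each even at absolute zero: the zero-point energy; its change on the way to the saddle point goes into the barrier. A correction of -4.6 kcal/mol leads from this step's barrier of 80.2 kcal/mol in electronic energy to 75.6 kcal/mol with zero-point energy. In the 104 steps counted for this class the median correction is -4.0 kcal/mol, four in five from -4.6 kcal/mol to -2.8 kcal/mol; this step's correction lies at the lower end of that range. On a further step of the class take 4.0 kcal/mol off the electronic barrier and keep a margin of 1.2 kcal/mol: that held in at least four of five counted steps. For this step the median correction gives 76.2 kcal/mol, the computed barrier 75.6 kcal/mol: a gap of 0.6 kcal/mol, inside the margin.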